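`C1CN(CCC1n1nc(C(=O)Nc2c[c:3]([CH2:7]C)[c:2]([cH:9]c2)-[c:4]2[n:6][nH]c(=O)c(C)[c:8]2[CH3:1])c2ccccc12)C(=O)NC(C)(C)C`

A: Start with the rings. A benzene ring and a pyridazinone ring are joined by a single bond between C2 and C4, as drawn here: `C1CN(CCC1n1nc(C(=O)Nc2c[c:3]([CH2:7]C)[c:2]([cH:9]c2)-[c:4]2[n:6][nH]c(=O)c(C)[c:8]2[CH3:1])c2ccccc12)C(=O)NC(C)(C)C`.

B: Read the pyridazinone ring for me.

A: C4 is bonded to N6 and C8. N6 continues to a nitrogen bearing hydrogen, then to a carbonyl carbon. Between that carbonyl and C8 stands a ring carbon with its own methyl group.

B: On the benzene ring, the carbon opposite C2 carries an amide nitrogen. The amide carbonyl leads to an indazole, whose ring nitrogen holds a piperidine, and the piperidine nitrogen ends in a urea with a tertiary butyl group.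

A: Both geometries and energies were taken from OrbMol v2, a neural network potential.

B: Which part moves in this calculation?

A: What happens here is the passage of two linked aromatic rings through one plane.

B: And what flanks the axis?

A: Of the four atoms beside the axis, C9 bears a hydrogen, C3 bears a methylene carbon, N6 is bare and C8 bears a methyl group. That methylene carbon belongs to an ethyl group and carries H7, while H1 sits on the methyl group of C8.

B: Which atoms meet as the rings pass, and how far do the ring planes turn?

A: At the transition state C3 faces N6 and C9 faces C8. The angle between the two ring planes is about 70° before the turn, 2° at the transition state and about 65° after the turn. The torsion angle C3-C2-C4-C8 measures -177° in the transition structure.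

B: Do the axis bond and the angles at C2 respond?

A: Before the turn C2-C4 is 1.49 Å, at the transition state 1.51 Å, after the turn 1.49 Å. Before the turn the angle C9-C2-C4 is 119°, at the transition state 121°, after the turn 119°.

B: Which contacts appear on each edge?

A: On the edge where C3 faces N6, the closest contact at the transition state is H7···N6 at 2.27 Å. Where C9 passes C8, H9···H1 closes to 1.91 Å in the transition structure.

B: What does the passage cost?

A: Gas-phase electronic energy is meant, counted from the starting form, where nothing else is named. The path contains a climb of 12.9 kcal/mol in electronic energy to the saddle point and a barrier of 15.6 kcal/mol in free energy at 298 K, Grimme's treatment of low modes. The path was traced from one starting conformer.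

B: Where does the turn finish?

A: The end lies at 0.2 kcal/mol in electronic energy against the start, which counts as level. In free energy at 298 K, the end minus the start is 0.1 kcal/mol.

B: What stands behind these energies?

A: The potential imitates ωB97M-V/def2-TZVPD.

B: And the other way past?

A: The passage with C3 facing C8 was not computed.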